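The diene `[CH2:8]=[CH:6]/[CH:9]=[CH:1]\Cl` carries a chlorine on its end carbon C1, and its other end, C8, is a bare methylene. The alkene partner is `[CH2:3]=[CH:7]C(=O)OC` in one member and `[CH2:3]=[CH:7]C(=O)NC` in the other. Each has its carbonyl group on C7, while C3 is a bare methylene end. As drawn, C8-C3 and C1-C7 are the two new bonds, and they close a ring of six carbons. C6-C9 rises to a double bond, while C8-C6, C9-C1 and C3-C7 drop to single bonds.

What is changed? The methoxycarbonyl member has a methoxy group on the carbonyl carbon, and the methylcarbamoyl member has a methylamino group there. The varied group as a whole stands on C7, an atom that takes on a new bond to C1. The diene is the same in both members.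

What should such a change do to the barrier? The forecaster reasoned that the more strongly withdrawing carbonyl group should give the more reactive alkene. It thought the ester carbonyl would be the better acceptor. The forecaster argued that the nitrogen lone pair would donate into the carbonyl more effectively than the oxygen lone pair. From this one would expect the methylcarbamoyl member to have the higher barrier and the methoxycarbonyl member the lower one. The forecaster also expected a clear gap between them.

Barriers are counted from the separated molecules; unless something else is named they are given in electronic energy, in the gas phase, at ωB97M-V/def2-TZVP//B3LYP-D3(BJ)/def2-SVP. The blind forecast that the methoxycarbonyl member would have the lower barrier holds: the barrier in electronic energy above the separated molecules at ωB97M-V/def2-TZVP//B3LYP-D3(BJ)/def2-SVP in the gas phase for the methylcarbamoyl member, 25.7 kcal/mol, is higher than that for the methoxycarbonyl member, 24.5 kcal/mol.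

From one member to the other, the barrier in electronic energy above the separated molecules at ωB97M-V/def2-TZVP//B3LYP-D3(BJ)/def2-SVP in the gas phase of the methylcarbamoyl member lies 1.2 kcal/mol above that of the methoxycarbonyl member. On the size of that gap, the blind forecast of 2.0 kcal/mol for the gap by which the methoxycarbonyl member would lie below the other, both barriers taken in electronic energy above the separated molecules at ωB97M-V/def2-TZVP//B3LYP-D3(BJ)/def2-SVP in the gas phase, came out 0.8 kcal/mol too large, which counts as a hit.

What does the transition state of each member look like? The reacting atoms form a ring of six atoms, in an exo arrangement, with the carbonyl group on C7 s-cis to the C3-C7 double bond. The bond orders are of Wiberg's kind, in the IAO basis, at B3LYP-D3(BJ)/def2-SVP. The bonds to ask about are C1-C7, at the atom that bears the varied group, and C8-C3, between the two methylene ends. C8-C3 is further along than C1-C7 at the transition state of the methoxycarbonyl member, and C8-C3 is further along than C1-C7 at the transition state of the methylcarbamoyl member.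

How evenly do the two new bonds form? The two members are about the same in the mean share of their change in bond order that the two forming bonds have made, the share of its change in bond order that C8-C3 has made, the share of its change in bond order that C1-C7 has made and the synchronicity, all at the transition state.

Where on the path does the saddle point sit? The transition state is early in both members.

Where does the step end? The methoxycarbonyl member ends in `COC(=O)[C@@H]1CCC=C[C@@H]1Cl` and the methylcarbamoyl member in `CNC(=O)[C@H]1CCC=C[C@H]1Cl`. The reaction energy in electronic energy between the separate, relaxed molecules of the two sides at ωB97M-V/def2-TZVP//B3LYP-D3(BJ)/def2-SVP in the gas phase for the methoxycarbonyl member, -47.6 kcal/mol, and that for the methylcarbamoyl member, -47.6 kcal/mol, are about the same.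

How far does the effect on the barrier hang on the method? The barrier in electronic energy above the separated molecules at B3LYP-D3(BJ)/def2-SVP in the gas phase for the methylcarbamoyl member, 18.1 kcal/mol, is higher than that for the methoxycarbonyl member, 16.7 kcal/mol.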